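The ring of atoms in which the bonds change has six members at the transition state of the step `C[C:2](=[O:9])[O:4][CH2:3][C@@H:6](C)c1ccc(C(F)(F)F)cc1>>C[C:2]([OH:9])=[O:4].C[C:6](c1ccc(C(F)(F)F)cc1)=[CH2:3]`: H6, O9, C2, O4, C3 and C6. The step drawn here, read from left to right, is an ester pyrolysis (syn elimination of an acid from a carboxylic or carbonic ester). On the left stands one molecule, `C[C:2](=[O:9])[O:4][CH2:3][C@@H:6](C)c1ccc(C(F)(F)F)cc1`, the acetate ester of a primary alcohol. Its acetyl carbon C2 holds the carbonyl oxygen O9 by a double bond and the ester oxygen O4 by a single bond, and O4 is joined to the methylene carbon C3. C3 is bonded to C6, a stereocentre as drawn, which bears H6, a methyl group and a benzene ring with a trifluoromethyl group para to C6. On the right stand two molecules: acetic acid, `C[C:2](=[O:4])[OH:9]`, and the alkene `[CH2:3]=[C:6](C)c1ccc(C(F)(F)F)cc1`. The new bond is H6-O9, and O9 is the hydroxyl oxygen of the acid. H6-C6 breaks, and C3-O4 breaks, which separates the alkene from the acid. C6-C3 rises to a double bond, with C3 as the methylene end of the alkene and C6 as its substituted carbon. C2-O9 drops to a single bond and O4-C2 rises to a double bond, and O4 is the carbonyl oxygen of the acid. The stereocentre of the ester is gone in the alkene. Each reaction energy is the difference between the separate, relaxed molecules of the two sides: what the product side has, less what the reactant side has; throughout this class one molecule becomes two; everything here is at B3LYP-D3(BJ)/def2-SVP in the gas phase, the geometries and harmonic frequencies too; free energies are for ideal gases at 298.15 K, each species at 1 atm. In electronic energy the reaction energy is 16.9 kcal/mol, in free energy 2.1 kcal/mol: this step's correction comes to -14.8 kcal/mol. By itself the entropy term is -12.2 kcal/mol: each of the two products has translation and rotation of its own, where the one reactant had a single share; zero-point energy and thermal enthalpy make up the other -2.6 kcal/mol of the correction. Whatever the class, over 8,144 computed steps in which one molecule becomes two, the largest with 24 non-hydrogen atoms, the middle one of the corrections is -15.1 kcal/mol; four in five stay between -17.1 kcal/mol and -13.3 kcal/mol; a step of an unknown class can go by this: take 15.1 kcal/mol off its electronic reaction energy, give or take 2.0 kcal/mol. The margin is too narrow for some kinds of splitting, though, which take off about 18 kcal/mol. -14.9 kcal/mol is the median correction of 226 counted steps of this one class; four in five of them lie from -15.9 kcal/mol to -14.0 kcal/mol; this step lies inside that range. The class's rule gives a further step's reaction energy in free energy as its electronic reaction energy less 14.9 kcal/mol, give or take 1.0 kcal/mol, that range's farthest reach from its median; what the margin covers is the correction's spread, not the error of a reaction energy. This step by the coarser rule: 1.8 kcal/mol, against 2.1 kcal/mol from the calculation, a gap of 0.3 kcal/mol, inside that rule's margin of 2.0 kcal/mol. With the class known, 16.9 kcal/mol less 14.9 kcal/mol comes to 2.0 kcal/mol, which leaves 0.1 kcal/mol to the computed 2.1 kcal/mol, inside the class's margin of 1.0 kcal/mol; here the class's rule comes nearer.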